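`c1cc[c:7]([C:5](=[O:8])[N-:3][Br:1])nc1`

Let us begin with what stands on the board. The carbonyl carbon C5 carries the oxygen O8, the nitrogen N3 and a pyridine ring, joined through its ring carbon C7. The ring nitrogen sits right next to C7. N3 carries the bromine Br1 and the formal negative charge. We draw the step as `c1cc[c:7]([C:5](=[O:8])[N-:3][Br:1])nc1>>c1cc[c:7]([N:3]=[C:5]=[O:8])nc1.[Br-:1]`.

The step drawn here, read from left to right, is a Hofmann rearrangement of an N-haloamide anion to an isocyanate and a halide ion.

Reading the two sides, C7-N3 forms, while C7-C5 and N3-Br1 break, and C5-N3 rises to a double bond. Bromide leaves as a free ion, and the ring ends up on N3.

How hard should that be? Here we can follow the forecaster, who saw only the structures. The forecaster pictured a bridged saddle point with C7 partly bonded to both C5 and N3. It reasoned that the migrating carbon would carry partial positive character. It argued that the ring nitrogen next to C7 would pull density away and make the ring a poorer migrating group. The forecaster judged bromide a good leaving group. It expected the continuum to stabilise the departing charge. It still expected a barrier somewhat above that of a phenyl migrant.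

For the overall energy, the forecaster reasoned that a weak nitrogen-bromine bond would be traded for a strong carbon-nitrogen double bond. It expected the new bond to the ring to replace the old one at similar strength. It also expected substantial solvation of the freed bromide. The forecaster concluded that the step would run downhill.

Now we need a convention for the energies. Unless something else is named, an energy here is an electronic energy at ωB97M-V/def2-TZVP on geometries from B3LYP-D3(BJ)/ma-def2-SVP (with p functions on hydrogen) in a conductor-like polarizable continuum model of water, and a barrier is counted from the reactant at its lowest located minimum; the geometries were optimised in that medium too. For the climb to the saddle point, the calculation arrives at a barrier in electronic energy above the reactant at its lowest located minimum at ωB97M-V/def2-TZVP//B3LYP-D3(BJ)/ma-def2-SVP (with p functions on hydrogen) in a conductor-like polarizable continuum model of water that comes to 19.0 kcal/mol. Concerning that height, the blind forecast of 25.0 kcal/mol for the barrier in electronic energy above the reactant at its lowest located minimum at ωB97M-V/def2-TZVP//B3LYP-D3(BJ)/ma-def2-SVP (with p functions on hydrogen) in a conductor-like polarizable continuum model of water lies 6.0 kcal/mol over the calculated value.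

Where do we put the zero? The path has a minimum of its own at its reactant end. From this starting point we have a barrier in electronic energy above the minimum at the reactant end of the path at ωB97M-V/def2-TZVP//B3LYP-D3(BJ)/ma-def2-SVP (with p functions on hydrogen) in a conductor-like polarizable continuum model of water that comes to 19.0 kcal/mol.

Next we keep the structures and change the method. On the geometries optimised at B3LYP-D3(BJ)/ma-def2-SVP (with p functions on hydrogen), the saddle point's and those of the minima on both sides, the barrier in electronic energy above the reactant at its lowest located minimum in a conductor-like polarizable continuum model of water comes to 15.0 kcal/mol at B3LYP-D3(BJ)/ma-def2-SVP (with p functions on hydrogen), 14.0 kcal/mol at B3LYP-D3(BJ)/def2-TZVP, 18.2 kcal/mol at ωB97X-D/def2-TZVP and 19.0 kcal/mol at ωB97M-V/def2-TZVP.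

Last on our list is the continuum around the molecule. Going from the gas phase to a conductor-like polarizable continuum model of dichloromethane at B3LYP-D3(BJ)/ma-def2-SVP (with p functions on hydrogen), both on the geometries optimised in a conductor-like polarizable continuum model of water, in electronic energy, lowers the barrier, counted from the reactant at its lowest located minimum, by 1.9 kcal/mol. Then, going from the gas phase to a conductor-like polarizable continuum model of acetonitrile at B3LYP-D3(BJ)/ma-def2-SVP (with p functions on hydrogen), both on the geometries optimised in a conductor-like polarizable continuum model of water, in electronic energy, lowers the barrier, counted from the reactant at its lowest located minimum, by 2.4 kcal/mol. Finally, going from the gas phase to a conductor-like polarizable continuum model of water at B3LYP-D3(BJ)/ma-def2-SVP (with p functions on hydrogen), both on the geometries optimised in a conductor-like polarizable continuum model of water, in electronic energy, lowers the barrier, counted from the reactant at its lowest located minimum, by 2.5 kcal/mol.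

So where does the step lead? The path ends with a -44.0 kcal/mol reaction energy in electronic energy between the minima at the two ends of the path at ωB97M-V/def2-TZVP//B3LYP-D3(BJ)/ma-def2-SVP (with p functions on hydrogen) in a conductor-like polarizable continuum model of water. The geometry's own level gives a -46.3 kcal/mol reaction energy in electronic energy between the minima at the two ends of the path at B3LYP-D3(BJ)/ma-def2-SVP (with p functions on hydrogen) in a conductor-like polarizable continuum model of water. The separated products give a -41.7 kcal/mol reaction energy in electronic energy between the separate, relaxed molecules of the two sides at ωB97M-V/def2-TZVP//B3LYP-D3(BJ)/ma-def2-SVP (with p functions on hydrogen) in a conductor-like polarizable continuum model of water. The blind forecast of -25.0 kcal/mol for the reaction energy in electronic energy between the separate, relaxed molecules of the two sides at ωB97M-V/def2-TZVP//B3LYP-D3(BJ)/ma-def2-SVP (with p functions on hydrogen) in a conductor-like polarizable continuum model of water lies 16.7 kcal/mol over the calculated value.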